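`CC[N:8]=[N+:5]=[N-:7].Clc1ccc([C:1]#[CH:2])cc1>>CC[n:8]1[n:5][n:7][cH:2][c:1]1-c1ccc(Cl)cc1`

`C=C[N:8]=[N+:5]=[N-:7].Clc1ccc([C:1]#[CH:2])cc1>>C=C[n:8]1[n:5][n:7][cH:2][c:1]1-c1ccc(Cl)cc1`

The pair shown is made of two reactions of a single class: each time, from left to right as drawn, a 1,3-dipolar cycloaddition of an azide to an alkyne.

The ethyl member and the vinyl member share one alkyne on the left-hand side: C1 and C2 joined by a triple bond, with hydrogen on C2 and, on C1, a benzene ring that carries chlorine at the opposite position. The other molecule on the left-hand side of each member is an organic azide, a chain of three nitrogens, N8, N5 and N7, drawn with double bonds from N5 to both neighbours, a positive formal charge on N5 and a negative one on N7. The right-hand side of each member holds a single molecule, a triazole: a ring of five atoms running N8, N5, N7, C2, C1. Its new bonds are N8-C1 and N7-C2. Gone from the drawing are the triple bond between C1 and C2, the azide's double bonds and both formal charges; those atoms remain neighbours as ring members. The one group that is changed stands on N8: an ethyl group in the ethyl member, a vinyl group in the vinyl member. On both sides of each reaction it is bonded directly to N8, an atom whose bonds change.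

The reaction energies compared are electronic ones, for the gas phase; either member's reaction energy is a difference between the separate, relaxed molecules of the two sides: right-hand side less left-hand side; lower means further towards the negative; at 1.0 kcal/mol or less apart, two reaction energies are too close to call; the four numbers rest on the structures optimised at B3LYP-D3(BJ)/def2-SVP. Taken at B3LYP/def2-SVP, the reaction energy is -66.7 kcal/mol in the ethyl member's case and -63.3 kcal/mol in the vinyl member's: the ethyl member is lower in reaction energy by 3.4 kcal/mol. The reaction energies at B3LYP-D3(BJ)/def2-SVP are -73.9 kcal/mol (the ethyl member) and -70.0 kcal/mol (the vinyl member), so that the ethyl member lies 3.9 kcal/mol lower. Run the vinyl member's reaction forwards and the ethyl member's backwards, on paper: the energy of that exchange is the vinyl member's reaction energy less the ethyl member's. The shifts from B3LYP/def2-SVP to B3LYP-D3(BJ)/def2-SVP are -7.2 kcal/mol (the ethyl member) and -6.7 kcal/mol (the vinyl member); the difference was +3.4 kcal/mol and becomes +3.9 kcal/mol: a change of 0.5 kcal/mol. For 697 counted pairs from 504 reactions of the class, a pair's difference changes by a median of 0.5 kcal/mol, against 6.4 kcal/mol for a reaction energy alone, both as sizes; in eight pairs out of ten the change is 1.0 kcal/mol or less; for the 446 pairs that can be ranked at B3LYP/def2-SVP, the ranking at B3LYP-D3(BJ)/def2-SVP is the same in 388, reversed in 4 and too close to call in 54; this pair is one of the pairs counted for the class. Looking ahead to the next pair of this class, take the difference as it stands at B3LYP/def2-SVP and use that value at B3LYP-D3(BJ)/def2-SVP: eight pairs out of ten stay within 1.0 kcal/mol; in 388 of the 446 ranked pairs the lower member stays the same; for a single reaction energy the median shift is 6.4 kcal/mol: at least twice a difference's 0.5 kcal/mol; the counts compare one setting with the other and give no verdict on either level. In this pair the difference changes by 0.5 kcal/mol, within the rule's 1.0 kcal/mol; at B3LYP/def2-SVP as at B3LYP-D3(BJ)/def2-SVP, the lower reaction energy belongs to the ethyl member.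

How often such an estimate holds was counted on some computed cases of the class; for further cases it may hold less often.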